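`N#C[C:1]#[N+:2][O-:6].CO/[CH:4]=[CH:9]/[N+](=O)[O-]`

Two bonds have to be made, C1-C9 and O6-C4, and no bond breaks. In the same step, the carbon-carbon double bond C9-C4 drops to a single bond, and C1-N2 drops from the triple bond of the drawn reactant to a double bond. The atoms C1, N2 and O6 come from `N#C[C:1]#[N+:2][O-:6]`. Its chain of five non-hydrogen atoms runs from the nitrogen of a cyano group through the cyano carbon, C1 and N2 to O6. C1 carries the cyano group as its one substituent, N2 carries a formal positive charge, and the terminal O6 carries a formal negative charge. This molecule has no hydrogen atoms. The atoms C4 and C9 come from `CO/[CH:4]=[CH:9]/[N+](=O)[O-]`, an ethene with one hydrogen and one substituent on each carbon. C4 bears a methoxy group, attached through its oxygen, and C9 bears a nitro group, attached through its nitrogen. As drawn, these two groups stand trans across the double bond. The carbon with the cyano group thus meets the carbon with the nitro group, and the terminal oxygen meets the carbon with the methoxy group. At the transition state, the reacting atoms C1, N2, O6, C4 and C9 form a ring of five atoms. The product is `CO[C@H:4]1[O:6][N:2]=[C:1](C#N)[C@@H:9]1[N+](=O)[O-]`, a dihydroisoxazole. Its five-membered ring runs O6, N2, C1, C9, C4 and back to O6. The cyano group stays on C1, which is double-bonded to N2 within the ring. The nitro group stays on C9, which also carries one hydrogen and stands between C1 and C4. The methoxy group stays on C4, which also carries one hydrogen, so this carbon now bears two oxygen atoms: the methoxy oxygen and O6. The drawn product has no formal charge on N2 or O6, and C4 and C9 are both stereocentres.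

A card of this reaction's class is counted over 40 reactions that we have computed ourselves, each with a path that joins its two ends; each is, as drawn, a 1,3-dipolar cycloaddition of a nitrile oxide to an alkene; all of them pair a nitrile oxide with an (E)-1,2-disubstituted alkene, and have 10 to 12 non-hydrogen atoms in all. At ωB97M-V/def2-TZVP//B3LYP-D3(BJ)/def2-SVP in the gas phase, all energies are electronic; a barrier counts from the separated molecules. The card's median barrier is 12.3 kcal/mol, and eight of ten of its barriers lie between 8.7 kcal/mol and 15.9 kcal/mol. With each member left out in turn, the median of the others misses its barrier by 3.2 kcal/mol on the mean and comes within two kcal/mol for 22% of them. Left out in its turn, this reaction is given 11.7 kcal/mol. The calculation gives a barrier of 13.7 kcal/mol. That lies inside the span of the card's middle eight tenths. The estimate came out 2.0 kcal/mol too low, a miss smaller than the card's mean error of 3.2 kcal/mol. At the saddle point, for C1-C9 eight of ten of the card's reactions have 2.09 Å to 2.25 Å, the card estimates 2.19 Å, and the calculation gives 2.20 Å; for O6-C4 eight of ten of the card's reactions have 2.24 Å to 2.38 Å, the card estimates 2.31 Å, and the calculation gives 2.41 Å. By how far its bonds have changed, this is an early transition state.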